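`O=[N+]([O-])c1ccc([CH2:2]/[CH:9]=[CH:8]\[CH:5]=[CH2:3])cc1`

Bond H2-C3 has to form and bond H2-C2 has to break in this reaction: `O=[N+]([O-])c1ccc([CH2:2]/[CH:9]=[CH:8]\[CH:5]=[CH2:3])cc1>>O=[N+]([O-])c1ccc(/[CH:2]=[CH:9]\[CH:8]=[CH:5]/[CH3:3])cc1`. The step drawn here, read from left to right, is a [1,5]-sigmatropic hydrogen shift. The reactant is a chain of five carbons on a benzene ring. The ring carries a nitro group para to the chain, and that group is drawn the same on both sides of the arrow. The chain starts at C2, a methylene carbon joined directly to the ring, and its two hydrogens are H2 and one unnamed hydrogen. Along the chain come C9, C8, C5 and C3. C9 and C8 share a double bond, drawn cis, with C2 and C5 on the same side of it. C8 and C5 are joined by a single bond. C5 and C3 share another double bond, and C3 is the terminal methylene carbon. The two double bonds are conjugated, which makes this part of the chain a diene with its open end at C3. C9, C8 and C5 each bear one hydrogen and no other group. In this one step, H2-C2 breaks and H2-C3 forms at the other end of the chain. C2-C9 rises to a double bond, and C8-C5 rises to a double bond. C9-C8 drops to a single bond, and C5-C3 drops to a single bond. The product has a new methyl group at C3, and C2 now bears the ring, one hydrogen and a double bond to C9. Its new diene has both double bonds drawn cis, and the benzene ring stands directly on one end of it. Counted from the reactant at its lowest located minimum; in this class one molecule passes through the saddle point; all at B3LYP-D3(BJ)/def2-SVP in the gas phase, the geometries and harmonic frequencies too. Vibrations keep half a quantum each even at absolute zero: the zero-point energy; its change on the way to the saddle point goes into the barrier. In electronic energy 32.9 kcal/mol, with zero-point energy 30.0 kcal/mol: this reaction's correction comes to -2.9 kcal/mol. 610 reactions counted for the class: a median correction of -3.0 kcal/mol, four in five between -3.5 kcal/mol and -2.4 kcal/mol. Taking 3.0 kcal/mol off the electronic barrier of each of these reactions gave the one with zero-point energy to within 0.6 kcal/mol in at least four cases in five: the margin to keep. 32.9 kcal/mol less 3.0 kcal/mol leaves 29.9 kcal/mol; computed: 30.0 kcal/mol; the gap, 0.1 kcal/mol, lies inside the margin.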